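Begin with what the forecaster could see, and what not. It could see the structures, the bonds that change, the level, the medium and what was asked. It could see no number of the calculation, neither an energy nor a length. You start from the same place, with the reaction as drawn: `Fc1ccccc1[C:5]#[N+:2][S-:4].COC(=O)[CH:8]=[CH2:1]>>COC(=O)[C@H:8]1[C:5](c2ccccc2F)=[N:2][S:4][CH2:1]1`

As drawn, from left to right, this step is a 1,3-dipolar cycloaddition of a nitrile sulfide to an alkene. Partner A is `Fc1ccccc1[C:5]#[N+:2][S-:4]`, which bears N2, S4 and C5, and partner B is `[CH2:1]=[CH:8]C(=O)OC`, which bears C1 and C8. Read the left side with me. Partner A carries a fluorine on its benzene ring, on the ring carbon next to the one that holds C5. Partner B carries the ester group on C8, and C1 is a methylene end. On the right you count a five-membered ring. Its members are S4, N2, C5, C8 and C1. C5-C8 and S4-C1 are the two new bonds, and C8-C1 drops to a single bond. C5-N2 is drawn triple on the left and double on the right.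

What can you reason from the drawing? The forecaster reasoned that a nitrile sulfide should be a high-energy, short-lived dipole. The forecaster judged the barrier from that reactivity. It reasoned that a strongly exothermic step with so reactive a dipole should pass an early transition state. It expected both new bonds to be still long there. It expected C5-C8 to stand at the shorter distance, since that bond should end up short. The forecaster thought S4-C1 should be intrinsically longer.

Now to the calculation, one question at a time. What sort of path do you have? The path has a single stage.

Where does the carbon-carbon bond stand? The path closes with C5-C8 at 1.53 Å at the product end of the path, against C5-C8 at 2.31 Å at the transition state. On this distance, the forecast of 2.25 Å for C5-C8 was 0.06 Å too short, which counts as a hit.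

And the sulfur-carbon bond? Here the computed path closes with S4-C1 at 1.85 Å at the product end of the path, against S4-C1 at 2.54 Å at the transition state. The forecast of 2.45 Å for S4-C1 was 0.09 Å too short, which counts as a hit.

How high is the climb? For the energies from here on, unless something else is named, an energy here is an enthalpy at ωB97M-V/def2-TZVP on geometries from B3LYP-D3(BJ)/def2-SVP in the gas phase, and a barrier is counted from the complex of the two partners. The calculation gives a barrier of 9.8 kcal/mol in enthalpy above the complex of the two partners at ωB97M-V/def2-TZVP//B3LYP-D3(BJ)/def2-SVP in the gas phase. The blind forecast of 11.5 kcal/mol for the barrier in enthalpy above the complex of the two partners at ωB97M-V/def2-TZVP//B3LYP-D3(BJ)/def2-SVP in the gas phase was 1.7 kcal/mol too high, which counts as a hit.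

What lies at the far end of the path? There you meet a reaction energy of -42.2 kcal/mol in enthalpy between the minima at the two ends of the path at ωB97M-V/def2-TZVP//B3LYP-D3(BJ)/def2-SVP in the gas phase.

Who pays for reaching the saddle point? The electronic distortion energy of partner B at B3LYP-D3(BJ)/def2-SVP in the gas phase, 5.3 kcal/mol, is smaller than that of partner A, 15.8 kcal/mol. Opposite these two costs stands an electronic interaction energy of -22.0 kcal/mol between the two distorted partners at the transition state at B3LYP-D3(BJ)/def2-SVP in the gas phase.

Now look at the frontier orbitals of the two partners. The gap from the HOMO of partner B to the LUMO of partner A at B3LYP-D3(BJ)/def2-SVP, 5.5 eV, is larger than the gap from the HOMO of partner A to the LUMO of partner B at B3LYP-D3(BJ)/def2-SVP, 4.4 eV.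

Before you turn to charges and bonds, one definition: charges are IAO charges and bond orders are Wiberg bond orders in the IAO basis, at B3LYP-D3(BJ)/def2-SVP. Which way has charge moved? Partner A has given up 0.11 e of charge at the transition state, and partner B has taken up 0.11 e of charge at the transition state.

Now the bonds themselves. The forming pair shows a bond order of 0.25 for C5-C8 at the transition state and a bond order of 0.36 for S4-C1. The two bonds already present in the partners carry a bond order of 2.15 for C5-N2 and a bond order of 1.55 for C8-C1.

How far have the forming bonds come? C5-C8 has made 25% of its change in bond order, and S4-C1 has made 35% of its change in bond order. On average the two forming bonds stand at 30% of their change in bond order, with a synchronicity of 0.84 at the transition state.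

As for the look of the saddle point, the blind forecast that the transition state would be early holds: the transition state is early.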